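Which bonds have to be made in `O=[C:2]=[C:6](F)F.C[Si](C)(C)OC[C:8]#[CH:9]>>C[Si](C)(C)OC[C:8]1=[CH:9][C:6](F)(F)[C:2]1=O`? C6-C9 forms and C2-C8 forms. C6-C2 drops to a single bond, and C8-C9, drawn triple, ends as a double bond. The step drawn here, read from left to right, is a [2+2] cycloaddition of a ketene with an alkyne to a cyclobutenone. Partner A is `O=[C:2]=[C:6](F)F`, which bears C2 and C6, and partner B is `[CH:9]#[C:8]CO[Si](C)(C)C`, which bears C8 and C9.

Now look at what sits on those atoms. C2 carries the oxygen, C6 carries two fluorines and C9 carries one hydrogen. C8 carries a methylene group, and that methylene bears an oxygen with a trimethylsilyl group on it. The product holds a four-membered ring. So what do you need to ask? Do the two new bonds grow in step, or does one run ahead? And which partner hands electrons to which?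

Take the electrons. Compare the two frontier pairings: the gap from the HOMO of partner A to the LUMO of partner B at B3LYP-D3(BJ)/def2-SVP, 7.2 eV, is larger than the gap from the HOMO of partner B to the LUMO of partner A at B3LYP-D3(BJ)/def2-SVP, 4.6 eV. For what comes next, the bond orders are of Wiberg's kind, in the IAO basis and the charges are IAO charges, at B3LYP-D3(BJ)/def2-SVP. Does the charge run along the narrower pairing? Partner B has given up 0.22 e of charge at the transition state. Watch the alkyne end: the path opens with a charge of -0.24 e on C9 at the reactant end of the path and comes to a charge of -0.13 e on C9 at the transition state.

Next, the geometry. How long are the new bonds at the saddle point? The optimised structure has C6-C9 at 2.76 Å and C2-C8 at 1.95 Å, with a single imaginary frequency of 298i cm-1. Set those beside the product, where you find a C2-C8 distance of 1.50 Å at the product end of the path and a C6-C9 distance of 1.51 Å.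

How far has each bond come? C2-C8 has made 35% of its change in bond order at the transition state, and C6-C9 has made 10% of its change in bond order. As for the sequence, along the path C6-C9 lags behind C2-C8. And the motion at the saddle point? C2-C8 makes up 96% of the stretching of the two forming bonds in the imaginary mode. Does the path break into separate stages? Along the path the bonds change in one stage. Where does the saddle point lie between the two ends? This is an early transition state, and on average the two forming bonds stand at 22% of their change in bond order at the transition state.

What does it cost to get there? Here the level is ωB97M-V/def2-TZVP//B3LYP-D3(BJ)/def2-SVP in the gas phase, the energies are given in electronic energy and a barrier is counted from the separated molecules, unless something else is named. The calculation gives a 7.6 kcal/mol barrier at ωB97M-V/def2-TZVP//B3LYP-D3(BJ)/def2-SVP in the gas phase, in electronic energy, above the separated molecules. And where does the step end? The computed balance is a reaction energy of -75.1 kcal/mol at ωB97M-V/def2-TZVP//B3LYP-D3(BJ)/def2-SVP in the gas phase, in electronic energy, between the separate, relaxed molecules of the two sides.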